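Look at the two ends of the reacting chain in `C/[CH:2]=[CH:9]/[CH2:6][CH2:1]/[CH:5]=[CH:8]/Br>>C[C@H:2]([CH:9]=[CH2:6])[C@@H:8](Br)[CH:5]=[CH2:1]`, and ask which groups you find there. On the left of the reactant, C2 carries a methyl group and one hydrogen, and a double bond joins it to C9. On the right, C8 carries a bromine atom and one hydrogen, and a double bond joins it to C5. Each alkene unit therefore bears one substituent at its outer carbon: the methyl group at C2, the bromine atom at C8. What lies between these two units? C9 and C5 each carry one hydrogen, and C6 and C1 are two methylene groups joined to each other by a single bond. The reactant is an open-chain diene of seven carbons, and both double bonds are drawn with the chain and the substituent on opposite sides.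

As drawn, from left to right, this step is a Cope rearrangement.

What does that ask of these atoms? C2-C8 forms, a new bond between the carbon with the methyl group and the carbon with the bromine atom. C6-C1 breaks, and that is the single bond between the two methylene groups. C2-C9 drops to a single bond, and so does C5-C8. C9-C6 rises to a double bond, and so does C1-C5.

Where do the groups end up? The methyl group stays on C2 and the bromine atom stays on C8, but these two carbons are now neighbours, whereas in the reactant they stand at opposite ends of the chain. C2 now carries the methyl group, one hydrogen and a vinyl group made of C9 and C6. C8 carries the bromine atom, one hydrogen and a vinyl group made of C5 and C1. The two methylene carbons from the middle of the reactant, C6 and C1, have become the two ends of the product's chain. Count the double bonds and you find two on each side, and the product is open-chain as well. C2 and C8 are drawn as stereocentres, each with a defined configuration. At the saddle point, the reacting atoms C2, C9, C6, C1, C5 and C8 form a ring of six atoms, in the shape of a boat.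

A bond's progress is the share made of its change in Wiberg bond order from end to end of the path; the energies, electronic, in the gas phase, at B3LYP-D3(BJ)/def2-SVP, count from the minimum at the reactant end of the path.

This step's barrier is 41.0 kcal/mol and its reaction energy +0.3 kcal/mol.

The saddle point has C2-C8 at 2.29 Å (bond order 0.37) and C6-C1 at 2.32 Å (bond order 0.33).

At the saddle point the two forming and breaking bonds have come 52% of their way on the mean; its class, 509 steps computed alike, has a median of 49%, with eight of ten from 47% to 53%: this step lies at the upper edge of that span, within a point of its end.

Cut in two at their median reaction energy, -2.0 kcal/mol, these steps part so: the half with the lower reaction energies has its saddle points at a median of 48%, the other half at 50%: in this class the bonds have come less far at the saddle points of the steps with the lower reaction energies; this step is of the half with the higher reaction energies.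

Three classes computed alike, in the order of their median reaction energies, each with that median and with the median of how far the bonds have come at its saddle points: a 1,3-dipolar cycloaddition of a nitrone to an alkyne, 223 steps: -43.3 kcal/mol, 31%; a ring closure of an alpha-diazoimine to a 1,2,3-triazole, 54 steps: -22.4 kcal/mol, 20%; this step's class, 509 steps: -2.0 kcal/mol, 49%.

A next step of this step's class has 4 points to allow for around the class's median: eight of ten or more of its steps keep within that; less far the lower that next step's reaction energy. B3LYP-D3(BJ)/def2-SVP puts this step's barrier too low: on the same geometries ωB97M-V/def2-TZVP gives 48.7 kcal/mol.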